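The case begins with what the drawn structures show. In `CN1[N:2]2[N:9]=[N:3][C:1]12O`, C1 carries a hydroxyl group and is bonded to three nitrogen atoms: N2, N3 and the ring nitrogen that bears the methyl group. That methylated nitrogen is also bonded to N2, so C1, N2 and this nitrogen make a three-membered ring as drawn. The same C1-N2 bond is shared with a four-membered ring made of C1, N2, N9 and N3, in which N9 and N3 are joined by a double bond. The product, `Cn1[n:2][n:9][n:3][c:1]1O`, is a single five-membered ring that holds the same five ring atoms, with the hydroxyl group still on C1 and the methyl group still on its nitrogen.

Only one bond has to go to connect the two drawings. C1-N2 breaks, and the two small rings merge into one. At the saddle point the reacting atoms C1 and N2 form a ring of three atoms with the bridging nitrogen. The saddle point and the minima on both sides of it were optimised at B3LYP-D3(BJ)/def2-SVP; every other level enters as a single point on those geometries.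

Two questions remain open. How high is the barrier to this ring opening? And how far does the number depend on the level at which the energies are evaluated?

A convention is needed at this point: unless something else is named, an energy here is an electronic energy at B3LYP-D3(BJ)/def2-SVP in the gas phase, and a barrier is counted from the minimum at the reactant end of the path.

The shifts are taken up ahead of the absolute values, beginning with the level that shares the basis set of the optimisation. In the calculation, going from B3LYP-D3(BJ)/def2-SVP to B3LYP/def2-SVP//B3LYP-D3(BJ)/def2-SVP, in electronic energy in the gas phase, moves the barrier, counted from the minimum at the reactant end of the path, by 0.0 kcal/mol, which counts as about the same. For the remaining level, going from B3LYP-D3(BJ)/def2-SVP to ωB97M-V/def2-TZVP//B3LYP-D3(BJ)/def2-SVP, in electronic energy in the gas phase, raises the barrier, counted from the minimum at the reactant end of the path, by 1.8 kcal/mol.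

The barriers themselves come next, in the same order of levels. The optimisation's own level yields a 10.9 kcal/mol barrier in electronic energy above the minimum at the reactant end of the path at B3LYP-D3(BJ)/def2-SVP in the gas phase. The single points at the second level give a 10.9 kcal/mol barrier in electronic energy above the minimum at the reactant end of the path at B3LYP/def2-SVP//B3LYP-D3(BJ)/def2-SVP in the gas phase. The third evaluation returns a 12.7 kcal/mol barrier in electronic energy above the minimum at the reactant end of the path at ωB97M-V/def2-TZVP//B3LYP-D3(BJ)/def2-SVP in the gas phase.

The reaction energies form a separate set. The ring opening has a reaction energy in electronic energy between the minima at the two ends of the path at B3LYP-D3(BJ)/def2-SVP in the gas phase that comes to -92.0 kcal/mol. For the second level the computed result is a reaction energy in electronic energy between the minima at the two ends of the path at B3LYP/def2-SVP//B3LYP-D3(BJ)/def2-SVP in the gas phase that comes to -91.7 kcal/mol. The last level in the series assigns the step a reaction energy in electronic energy between the minima at the two ends of the path at ωB97M-V/def2-TZVP//B3LYP-D3(BJ)/def2-SVP in the gas phase that comes to -84.6 kcal/mol.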